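What exactly changes between the two sides of this step, bond by bond?

Start with the groups at the two atoms that meet, in the reaction as drawn, `C/[N:4]=[C:6](\C)[CH-:1][N+:7]#[C:8]c1ccc(Br)cc1>>C[n:4]1[c:6](C)[cH:1][n:7][c:8]1-c1ccc(Br)cc1`: a methyl group sits on N4, a para-bromophenyl group sits on C8, and C6, the neighbour of N4, bears a second methyl group. The step drawn here, read from left to right, is a ring closure of a C-imidoyl nitrile ylide to an imidazole.

The molecule on the left is an open chain, and its backbone runs N4, C6, C1, N7, C8. It carries two formal charges, a negative one on C1, which bears one hydrogen, and a positive one on N7, and it is neutral overall. N4 stands at one end of that backbone with a double bond to C6; C8 stands at the other end with a triple bond to N7. The molecule on the right is a neutral five-membered ring with no formal charge on any atom. One bond is new on the product side, C8-N4, and it closes the ring. No link between two atoms is gone. As drawn, C6-N4 drops to a single bond, C1-C6 rises to a double bond, and C8-N7 drops to a double bond.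

Throughout this class one molecule becomes another; both reaction energies are differences between the reactant and the product, each at its lowest located minimum, product side less reactant side; the level is B3LYP-D3(BJ)/def2-SVP in the gas phase, for geometries and harmonic frequencies too. The correction of this step is +3.2 kcal/mol: its reaction energy is -60.7 kcal/mol in electronic energy and -57.5 kcal/mol with zero-point energy. With the count of molecules unchanged no vibration is won from free motion or lost to it; each vibration holds zero-point energy even at absolute zero, and the correction comes from how stiff the vibrations are on either side. Class aside, over 14,077 computed steps in which one molecule becomes another, none larger than 26 non-hydrogen atoms, the correction has a median of 0.0 kcal/mol, and four in five lie between -0.9 kcal/mol and +1.8 kcal/mol; so a step of no known class is estimated by its electronic reaction energy unchanged, with 1.8 kcal/mol as the margin. In this class by itself 43 steps are counted: a median correction of +3.0 kcal/mol, with four in five from +2.7 kcal/mol to +3.3 kcal/mol; this step lies inside that range. The finer rule puts the reaction energy with zero-point energy of a further step of the class at its electronic reaction energy plus 3.0 kcal/mol, margin 0.3 kcal/mol, as far as that range reaches from the median; the margins told here describe the correction's spread, not the reaction energy's accuracy. Here the rule by the count of molecules leaves -60.7 kcal/mol as it stands, and the calculation gives -57.5 kcal/mol: a gap of 3.2 kcal/mol, outside that rule's margin of 1.8 kcal/mol. By the class's rule the estimate is -60.7 kcal/mol plus 3.0 kcal/mol, or -57.7 kcal/mol: a gap of 0.2 kcal/mol to the computed -57.5 kcal/mol, inside that rule's margin of 0.3 kcal/mol; on this step the class's rule is the closer of the two.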